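`CC(=O)c1ccc([N:3]([SiH3:6])[C:8](C)=[O:2])cc1`

Three groups sit on the nitrogen N3 in the reactant of `CC(=O)c1ccc([N:3]([SiH3:6])[C:8](C)=[O:2])cc1>>CC(=O)c1ccc(/[N:3]=[C:8](\C)[O:2][SiH3:6])cc1`: a silyl group through Si6, a benzene ring, and an acetyl group through its carbonyl carbon C8. The step drawn here, read from left to right, is a 1,3-shift of a silyl group from nitrogen to oxygen. The reactant is an amide with no hydrogen on its nitrogen. The benzene ring carries another acetyl group para to N3; this group lies outside the labelled atoms, and its carbonyl is drawn alike on both sides of the arrow. C8 bears a methyl group and the carbonyl oxygen O2, and in the reactant O2 has C8 as its sole neighbour. Si6 bears three hydrogens and N3, with no drawn bond to O2 or to C8. A single atom, C8, separates N3 from O2, and the four atoms Si6, N3, C8 and O2 hold every drawn change of the step. No atom carries a formal charge on either side of the arrow. Four bonds are involved. The Si6-O2 bond forms and the Si6-N3 bond breaks. N3-C8 rises to a double bond, and C8-O2 drops to a single bond. The methyl group on C8, the hydrogens on Si6 and the ring on N3 keep their drawn attachments. The product is a silyl imidate, in which O2 now links C8 to the silyl group and N3 bears the ring and its double bond to C8. Both barriers are electronic energies in the gas phase, counted from the reactant at its lowest located minimum, on geometries from B3LYP-D3(BJ)/def2-SVP. From B3LYP/def2-SVP to B3LYP-D3(BJ)/def2-SVP this step's barrier goes from 10.4 kcal/mol to 11.6 kcal/mol: by +1.2 kcal/mol. Of its class 77 steps are computed alike: for them that move has a median of +1.0 kcal/mol, and eight of ten lie between +0.5 kcal/mol and +1.5 kcal/mol: this step lies inside that span. Add the class's median to a barrier at B3LYP/def2-SVP: in eight of ten or more of these steps the sum lay within 0.5 kcal/mol of the barrier at B3LYP-D3(BJ)/def2-SVP; on a next step of the class allow for as much. On this step itself 10.4 kcal/mol with the median added gives 11.4 kcal/mol, 0.2 kcal/mol from the 11.6 kcal/mol at B3LYP-D3(BJ)/def2-SVP: within that allowance.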